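`N/C=C(\O)N[CH:9]=[O:7].[H][H]`

The bonds to be made are C9-Ha and O7-Hb, the bond to be broken is Hb-Ha, and C9-O7 drops to a single bond in this reaction: `N/C=C(\O)N[CH:9]=[O:7].[H][H]>>N/C=C(\O)N[CH2:9][OH:7]`. A class means here the same pattern of bonds that form, break or change their order, between the same elements; its members are steps of two public data sets, computed anew.

One partner, `N/C=C(\O)N[CH:9]=[O:7]`, is an open chain with no ring. Its reacting end is a formyl unit: C9 carries one hydrogen that takes no part in the change, the doubly bound O7, and a nitrogen. O7 is bound to C9 alone. That nitrogen bears one hydrogen of its own and links C9 to a carbon-carbon double bond. The alkene carbon on the nitrogen also bears a hydroxyl group. The other alkene carbon bears one hydrogen and an amino group, and as drawn the amino and hydroxyl groups stand on the same side of the double bond. These outer groups carry no labels, and none of their bonds is among those that change.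

The other partner, `[H][H]`, is molecular hydrogen, with Hb and Ha bound to each other alone. Both of its atoms are taken up by the formyl unit, Ha on carbon and Hb on oxygen, so the addition runs across C9-O7 in the same step. At the saddle point, C9, O7, Hb and Ha form a ring of four atoms.

In the product, `N/C=C(\O)N[CH2:9][OH:7]`, C9-Ha and O7-Hb are the new bonds: C9 now bears two hydrogens, a hydroxyl oxygen and the nitrogen, and O7 is that hydroxyl oxygen, bearing Hb.

Gas phase, electronic energies, barriers from the separated molecules; the geometries come from B3LYP-D3(BJ)/def2-SVP. 70.9 kcal/mol at B3LYP/def2-SVP, 69.4 kcal/mol at B3LYP-D3(BJ)/def2-SVP: this step's barrier moves by -1.5 kcal/mol between the two. Of its class 44 steps are computed alike: for them that move has a median of -2.2 kcal/mol, and eight of ten lie between -2.7 kcal/mol and -1.7 kcal/mol: this step lies over the upper end of that span. A next step of this class computed alike: its barrier at B3LYP/def2-SVP plus the class's median, give or take 0.5 kcal/mol, is what to expect at B3LYP-D3(BJ)/def2-SVP: it held in eight of ten or more of these steps. For this step the sum did not come within the allowance: 68.7 kcal/mol, 0.7 kcal/mol from its barrier at B3LYP-D3(BJ)/def2-SVP; with nothing added the two barriers lie 1.5 kcal/mol apart; this step is itself among the 44 steps counted.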